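At the reactant end of the path, before any bond has started to change, the step starts from the two molecules on the left of this scheme: `C[c:2]1[n:5][n:11][cH:9][n:7][n:10]1.CS[CH:1]=[CH2:3]>>CS[C@H:1]1[C@@H:9]2[N:11]=[N:5][C@@:2](C)([N:10]=[N:7]2)[CH2:3]1`. As drawn, from left to right, this step is a Diels-Alder reaction of an azine with an alkene.

The azine `C[c:2]1[n:5][n:11][cH:9][n:7][n:10]1` is a six-membered ring of four nitrogen atoms and two carbon atoms. Its ring runs from C2 through N5, N11, C9, N7 and N10 back to C2, so the two carbons stand opposite each other. C2 has N5 and N10 as ring neighbours, and C9 has N11 and N7. The nitrogen atoms are bonded in pairs, N5 to N11 and N7 to N10. C2 carries a methyl group and C9 carries a hydrogen. The alkene `CS[CH:1]=[CH2:3]` has two carbons, C1 and C3, joined by the double bond C3-C1. C1 carries a hydrogen and a methylthio group, attached through sulfur, and C3 is a methylene end.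

Reading across the arrow, two new carbon-carbon bonds appear. C2-C3 forms between the methyl-bearing ring carbon and the methylene end. C9-C1 forms between the ring carbon with the hydrogen and the alkene carbon with the methylthio group. Each of C2 and C9 thus goes from three neighbours to four. The rest of the bonding changes with them. C3-C1 drops to a single bond. C2-N5, C2-N10, N11-C9 and N7-C9 each drop to a single bond. N5-N11 rises to a double bond, and N10-N7 rises to a double bond.

The product `CS[C@H:1]1[C@@H:9]2[N:11]=[N:5][C@@:2](C)([N:10]=[N:7]2)[CH2:3]1` is bicyclic and contains every atom of both reactants. C2 and C9 are its bridgeheads, linked by three bridges of two atoms each: N5 and N11, N10 and N7, and C3 and C1. The methyl group stays on bridgehead C2, which is now bonded to the methylene carbon C3. The hydrogen stays on bridgehead C9, which is now bonded to C1. The methylthio group stays on C1, and C3 lies between C1 and C2 in the new carbon chain.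

Counted from the complex of the two partners, the energies are electronic, at B3LYP-D3(BJ)/def2-SVP in the gas phase; how far a bond has come is measured by the share made of its change in Wiberg bond order from end to end of the path. The barrier comes to 18.7 kcal/mol, the reaction energy to -12.0 kcal/mol. The saddle point has C2-C3 at 2.02 Å (bond order 0.45) and C9-C1 at 2.24 Å (bond order 0.31). On the mean the two forming bonds have come 41% of their way at the saddle point; the 422 steps of its class computed alike show a median of 42%, eight of ten between 39% and 45%: this step lies inside that span. Up to a reaction energy of -5.7 kcal/mol, their median, these steps make up the more downhill half, with saddle points at a median of 41%; the other half at 44%: in this class the bonds have come less far at the saddle points of the more downhill steps; this step is of the more downhill half. Three classes computed alike, in the order of their median reaction energies, each with that median and with the median of how far the bonds have come at its saddle points: an allylboration of an aldehyde, 88 steps: -35.9 kcal/mol, 38%; a six-electron ring closure of a dienylketene to a cyclohexa-2,4-dienone, 176 steps: -29.4 kcal/mol, 26%; this step's class, 422 steps: -5.7 kcal/mol, 42%. Eight of ten or more of the steps of this step's class keep within 3 points of its median; allow for as much on a next step of the class; less far the more downhill that next step is. On the same geometries the more reliable ωB97M-V/def2-TZVP gives this step a reaction energy of -17.4 kcal/mol. At ωB97M-V/def2-TZVP the median reaction energy for this step's class would be about -12 kcal/mol in place of -5.7 kcal/mol.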